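`C[C@@:9]1(CC#N)[CH2:2][CH:4]=[N:5]1>>C/[C:9](CC#N)=[N:5]\[CH:4]=[CH2:2]`

`CC(=O)O[C@:9]1(C)[CH2:2][CH:4]=[N:5]1>>CC(=O)O/[C:9](C)=[N:5]/[CH:4]=[CH2:2]`

The two reactions drawn here belong to one class: read from left to right, each is a four-electron ring opening of a 1-azetine.

The single change between the two structures is one group on C9: the cyanomethyl member carries a cyanomethyl group there, bound through its methylene carbon, and the acetoxy member carries an acetoxy group, bound through an oxygen atom. Each reactant is a four-membered ring of three carbon atoms and one nitrogen atom, with one carbon-nitrogen double bond in the ring. The ring runs through C9, C2, C4 and N5, the double bond joins C4 and N5, and C9 bears a methyl group in both members. In both reactions C2-C9 breaks. No bond forms between atoms that are unbonded in the reactant. C2-C4 rises to a double bond, N5-C9 rises to a double bond, and C4-N5 drops to a single bond. The varied group stands directly on C9, an atom of the bond that breaks. Each product is an open chain running from the terminal C2 through C4 and N5 to C9, which keeps its methyl group and the varied group.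

The zero of both barriers is the reactant at its lowest located minimum; all barriers here are electronic energies from one level, B3LYP-D3(BJ)/def2-SVP; no structure is optimised anew in the solvent model: the geometries are the gas-phase ones; which barrier is the lower is said only for gaps over 1.0 kcal/mol. For the cyanomethyl member the barrier in the gas phase is 36.6 kcal/mol, for the acetoxy member it is 28.8 kcal/mol, a gap of 7.8 kcal/mol with the acetoxy member as the lower. In a conductor-like polarizable continuum model of toluene the calculation gives 36.8 kcal/mol for the cyanomethyl member and 29.5 kcal/mol for the acetoxy member: the acetoxy member has the lower barrier, by 7.3 kcal/mol. Going from the gas phase to the conductor-like model of toluene, the barrier of the cyanomethyl member moves by +0.2 kcal/mol, that of the acetoxy member by +0.7 kcal/mol; the acetoxy member's barrier less the cyanomethyl member's makes a gap of -7.8 kcal/mol before the change and of -7.3 kcal/mol after, a move of 0.5 kcal/mol. With 399 pairs of 336 reactions of this class counted, a gap moves by 0.2 kcal/mol in the median where a barrier moves by 0.2 kcal/mol (sizes alone), and by 0.5 kcal/mol or less in eight pairs of ten; where the gap is called in the gas phase, in 266 pairs, the order holds in the conductor-like model of toluene in 256, turns in none and is too close to call in 10; this pair is among those counted. Where a further pair of the class comes in, the estimate of the gap in the conductor-like model of toluene is the gap in the gas phase, to within 0.5 kcal/mol in eight cases of ten; a barrier's own median move, 0.2 kcal/mol, does not exceed a gap's 0.2 kcal/mol; what is counted is what the change of medium does to a pair's gap, not the error of the continuum model. This pair's gap moves by 0.5 kcal/mol, within the allowance of 0.5 kcal/mol; and the order stands: the lower barrier is the acetoxy member's in the gas phase and in the conductor-like model of toluene.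

How often such an estimate holds was counted on some computed cases of the class; for further cases it may hold less often.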